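The bonds that form and break are set out in this step: `[Pd+:6]<-1(<-[P:3](C(C)C)(CC[P:5]1(C(C)C)C(C)C)C(C)C)[CH2:4][CH2:1]c1c(cc(N/C(NC)=N\C2N(C(C)C)C(=O)C(N=2)=O)cc1)Cl>>[PdH+:6]<-1<-2(<-[CH2:4]=[CH:1]1c1c(Cl)cc(N/C(=N\C3=NC(=O)C(N3C(C)C)=O)NC)cc1)<-[P:5](CC[P:3]2(C(C)C)C(C)C)(C(C)C)C(C)C`. By the drawing, Pd6-H1 forms, and C1-H1 breaks; C1 joins Pd6 as part of the bound alkene. The source of both geometries and energies is OrbMol v2, a neural network potential. The chain on the metal is C4-C1, with C4 attached to Pd6 and C1 carrying H1 and an aromatic ring. The change drawn is a beta-hydride elimination at cationic palladium.

The aromatic ring bears a chlorine on the carbon next to the position that meets C1, and a nitrogen on the carbon opposite that position. This nitrogen leads into a guanidine unit with a methylamino group, and the imine nitrogen of that unit joins a ring of carbon and nitrogen atoms, which carries an isopropyl group on nitrogen and a pair of adjacent carbonyl groups. All of this far side keeps its bonds through the step, and the aromatic ring stays on C1.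

In the starting complex Pd6 carries bis(diisopropylphosphino)ethane. Its phosphorus atoms, P3 and P5, close a ring with Pd6 through the ethane bridge, and each carries a pair of isopropyl groups. The system bears one positive charge overall, and no counterion was included.

The drawing leaves several matters open. What already ties the moving hydrogen to the metal at the start? It is not drawn, but at the start H1 and C1 are already held by Pd6, an agostic contact. How do the groups stand around Pd6 at either end of the step? On Pd6, C4 lies opposite P3 at the start and the former H1 opposite P5 at the end; rearranged forms were not computed.

How far has H1 travelled by the top of the climb? C1-H1 is 1.19 Å in the reactant form and 1.68 Å in the transition state. Pd6-H1 is 1.59 Å at the saddle and 1.57 Å in the product form. What does the metal do with the carbons of the chain meanwhile? In the reactant form Pd6-C1 is 2.31 Å, at the transition state 2.25 Å. In the reactant form Pd6-C4 is 2.05 Å, at the saddle point 2.15 Å, in the product form 2.30 Å. How far has the chain gone towards an alkene? C4-C1 is 1.50 Å in the reactant form, 1.41 Å in the transition state and 1.37 Å in the product form. And what happens at the phosphorus atoms as the hydrogen arrives? Pd6-P5 moves from 2.25 Å in the reactant form to 2.32 Å in the transition structure and to 2.35 Å in the product form. At the transition state Pd6-P3 stands at 2.30 Å; it is 2.34 Å in the reactant form and 2.25 Å in the product form.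

What does the passage cost, and where does the step finish? OrbMol v2 aims to copy ωB97M-V/def2-TZVPD, and a small network trained at that level on similar steps corrected the electronic energies. Zero-point energy is left out of the electronic energies, while a hydrogen moves in this step. The measure is gas-phase electronic energy, from the starting form. The step passes over a barrier of 4.7 kcal/mol. The barrier comes from a single starting conformer. The step ends 1.0 kcal/mol above its start.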